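Notes to self on this cycloaddition, forecast against calculation. The forecaster had the two drawn molecules, the list of bonds that change, the level and the medium. It had no energy, no length and no bond order from the calculation.

The structures first: `CS(=O)(=O)[C:5]([CH:8]=[CH2:4])=[CH2:9].N#C/[CH:1]=[CH:3]/Cl>>CS(=O)(=O)[C:5]1=[CH:8][CH2:4][C@H:3](Cl)[C@@H:1](C#N)[CH2:9]1`. To fix the names, partner A is `[CH2:4]=[CH:8][C:5](=[CH2:9])S(C)(=O)=O`, which bears C4, C5, C8 and C9, and partner B is `N#C/[CH:1]=[CH:3]/Cl`, which bears C1 and C3. In partner A the methylsulfonyl group sits on C5, and the two methylene ends are C4 and C9. In partner B the cyano group sits on C1 and the chlorine on C3. C4-C3 forms and C9-C1 forms, so the product holds a six-membered carbon ring. In the drawing C8-C5 rises to a double bond, while C4-C8, C5-C9 and C3-C1 each drop to a single bond. The reacting atoms form a ring of six atoms at the saddle point, and the arrangement is endo.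

Now the forecast. The forecaster reasoned that the methylsulfonyl group leaves partner A electron-poor. It reasoned that the cyano group does the same to partner B, and it thought the chlorine would give back only weakly. With no clear polarisation either way, the barrier was expected to lie near that of an unactivated pair once the entropy loss is counted in. On the lengths, the forecaster argued that the cyano group would stabilise charge or radical character on C1, so the bond to the remote carbon C3 should be the shorter of the two. C9-C1 was expected to be the longer one because C1 would carry the developing charge and because C9 stands next to C5. The forecaster judged that the chlorine on C3 would only mildly slow C4-C3. Seeing both bonds still away from their final lengths and the pi systems only partly reorganised, the forecaster concluded that the transition state would be central.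

Geometry comes next. The optimised saddle point has a single imaginary frequency of 521i cm-1, and the path has a single stage. It shows C4-C3 measuring 2.23 Å at the transition state. The forecast of 2.12 Å for C4-C3 came out 0.11 Å too short, which counts as a hit. The other new bond appears with C9-C1 measuring 2.30 Å. For this second distance, the forecast of 2.48 Å for C9-C1 came out 0.18 Å too long. For reference, the ring ends up with C4-C3 measuring 1.53 Å at the product end of the path and C9-C1 measuring 1.54 Å.

Then the energies, with the convention stated once: barriers are counted from the separated molecules; unless something else is named they are given in free energy (low modes after Grimme, 1 M), in the gas phase, at ωB97M-V/def2-TZVP//B3LYP-D3(BJ)/def2-SVP. Splitting the electronic climb into its parts, the 19.9 kcal/mol of electronic energy to distort partner A, the 11.9 kcal/mol of electronic energy to distort partner B and the electronic interaction energy of -19.2 kcal/mol between them add up to the barrier of 12.6 kcal/mol in electronic energy above the separated molecules at B3LYP-D3(BJ)/def2-SVP in the gas phase. For the climb to the saddle point the calculation gives a 32.8 kcal/mol barrier in free energy (low modes after Grimme, 1 M) above the separated molecules at ωB97M-V/def2-TZVP//B3LYP-D3(BJ)/def2-SVP in the gas phase. The blind forecast of 29.5 kcal/mol for the barrier in free energy (low modes after Grimme, 1 M) above the separated molecules at ωB97M-V/def2-TZVP//B3LYP-D3(BJ)/def2-SVP in the gas phase came out 3.3 kcal/mol too low. The product side shows a reaction energy in free energy (low modes after Grimme, 1 M) between the separate, relaxed molecules of the two sides at ωB97M-V/def2-TZVP//B3LYP-D3(BJ)/def2-SVP in the gas phase that comes to -34.9 kcal/mol.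

How far along is the saddle point? A word on definitions: the bond orders are of Wiberg's kind, in the IAO basis and the charges are IAO charges, at B3LYP-D3(BJ)/def2-SVP. Charge flow between the partners is worth a line: partner A has given up 0.09 e of charge at the transition state. Bond by bond, C4-C3 stands at 37% of its change in bond order at the transition state, and C9-C1 stands at 32% of its change in bond order. Pooled, on average the two forming bonds stand at 34% of their change in bond order. As to where that puts the saddle point on the path, the blind forecast that the transition state would be central does not hold: this is an early transition state.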